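Which of the two ring closures open to `[N-]=[N+]=Nc1ccc(F)cc1` and `C#CCl` has the lower barrier, and by how much?

As drawn, the azide `Fc1ccc([N:8]=[N+:1]=[N-:7])cc1` carries the fluorophenyl group on N8, N1 is its central nitrogen, and N7 is its terminal nitrogen. The alkyne `Cl[C:4]#[CH:9]` has chlorine on C4 and hydrogen on C9. Each reactant thus offers two reacting ends, N8 and N7 on one side and C4 and C9 on the other, so two pairings exist.

One pairing is the substituted carbon at substituted nitrogen path: `Fc1ccc([N:8]=[N+:1]=[N-:7])cc1.Cl[C:4]#[CH:9]>>Fc1ccc(-[n:8]2[n:1][n:7][cH:9][c:4]2Cl)cc1`. Here N8-C4 and N7-C9 form, and in `Fc1ccc(-[n:8]2[n:1][n:7][cH:9][c:4]2Cl)cc1` chlorine stands on the ring carbon bonded to N8. The other pairing is the substituted carbon at terminal nitrogen path: `Fc1ccc([N:8]=[N+:1]=[N-:7])cc1.Cl[C:4]#[CH:9]>>Fc1ccc(-[n:8]2[n:1][n:7][c:4](Cl)[cH:9]2)cc1`. Here N8-C9 and N7-C4 form, and in `Fc1ccc(-[n:8]2[cH:9][c:4](Cl)[n:7][n:1]2)cc1` chlorine stands on the ring carbon bonded to N7, with C9 and its hydrogen beside N8. Each path forms two bonds, and each product is a five-membered ring with N1 between N8 and N7. The paths differ in which nitrogen meets which carbon.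

The forecaster reasoned that placing chlorine next to the aryl ring would cost something at the transition state of the substituted carbon at substituted nitrogen path. The forecaster thought that the size of chlorine and a twist of the aryl ring would soften this cost without removing it. The forecaster argued that C9 would be the easier carbon to bend out of linearity and would accept the more advanced bond from N8. The forecaster reasoned that both effects would point the same way. The forecaster expected that N8-C9 would form preferentially and that C4 would close onto N7. The forecaster judged that the azide would be only mildly polarised and that chlorine would be electronically ambivalent. The forecaster expected that the substituted carbon at terminal nitrogen path would have the lower barrier, and that the gap would not be large.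

The setting, unless another is named: electronic energy, ωB97M-V/def2-TZVP//B3LYP-D3(BJ)/def2-SVP, the gas phase, with a barrier measured from the separated molecules. On the order of the two barriers, the blind forecast that the substituted carbon at terminal nitrogen path would have the lower barrier does not hold: the barrier in electronic energy above the separated molecules at ωB97M-V/def2-TZVP//B3LYP-D3(BJ)/def2-SVP in the gas phase on the substituted carbon at terminal nitrogen path, 21.4 kcal/mol, is higher than that on the substituted carbon at substituted nitrogen path, 20.1 kcal/mol. The blind forecast of 1.5 kcal/mol for the gap by which the substituted carbon at terminal nitrogen path would lie below the other, both barriers taken in electronic energy above the separated molecules at ωB97M-V/def2-TZVP//B3LYP-D3(BJ)/def2-SVP in the gas phase, came out 2.8 kcal/mol too large. The substituted carbon at substituted nitrogen path is favoured over the substituted carbon at terminal nitrogen path, of the paths computed, and the barrier in electronic energy above the separated molecules at ωB97M-V/def2-TZVP//B3LYP-D3(BJ)/def2-SVP in the gas phase of the substituted carbon at terminal nitrogen path lies 1.3 kcal/mol above that of the substituted carbon at substituted nitrogen path.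

What do the two transition states look like? At the transition state of the substituted carbon at substituted nitrogen path, the reacting atoms form a ring of five atoms. The charges are IAO charges and the bond orders are of Wiberg's kind, in the IAO basis, at B3LYP-D3(BJ)/def2-SVP. The transition state is early in both paths. Bond by bond, N8-C4 has covered 20% of the way to its product bond order at the transition state of the substituted carbon at substituted nitrogen path, and N7-C9 has covered 23% of the way to its product bond order. At the transition state of the substituted carbon at substituted nitrogen path, N7-C9 and N8-C4 are about equally far along. For the other pair of new bonds, N8-C9 has covered 22% of the way to its product bond order at the transition state of the substituted carbon at terminal nitrogen path, and N7-C4 has covered 21% of the way to its product bond order. N8-C9 and N7-C4 are about equally far along at the transition state of the substituted carbon at terminal nitrogen path.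

Next come the nitrogen ends of the forming ring: the two paths are about the same in the charge on N8 and the charge on N7, all at the transition state. The alkyne carbons come after them, and the optimised saddle point shows C4 with a charge of -0.09 e at the transition state of the substituted carbon at substituted nitrogen path, beside C9 with a charge of -0.23 e. The other saddle point shows C4 with a charge of -0.12 e at the transition state of the substituted carbon at terminal nitrogen path, beside C9 with a charge of -0.20 e.

On the product side, the reaction energy in electronic energy between the separate, relaxed molecules of the two sides at ωB97M-V/def2-TZVP//B3LYP-D3(BJ)/def2-SVP in the gas phase on the substituted carbon at terminal nitrogen path, -76.2 kcal/mol, is lower than that on the substituted carbon at substituted nitrogen path, -74.2 kcal/mol. A final look at the barriers: the barrier in electronic energy above the separated molecules at B3LYP-D3(BJ)/def2-SVP in the gas phase on the substituted carbon at substituted nitrogen path, 14.1 kcal/mol, is lower than that on the substituted carbon at terminal nitrogen path, 16.2 kcal/mol.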